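What has to change in `COc1cccc(/[C:3](=[N:9]\C)[O:6][C:8](C)=O)c1>>COc1cccc([C:3]([N:9](C)[C:8](C)=O)=[O:6])c1`, and how far does the barrier of this step depend on the kind of calculation?

The bond to be made is N9-C8 and the bond to be broken is O6-C8, and two further bonds, C3-O6 and C3-N9, change their order. The step drawn here, read from left to right, is a Mumm rearrangement.

Let us read the reactant `C/[N:9]=[C:3](/[O:6][C:8](C)=O)c1cccc(OC)c1` from its carbon C3 outward. C3 has three neighbours: a benzene ring, O6 and N9. The ring carries a methoxy group meta to C3. C3 is joined to N9 by a double bond and to O6 by a single bond. Besides C3, N9 bears one methyl group and nothing else. O6 is a bridge, with one single bond to C3 and another to C8. C8 is the carbon of an acetyl group: it bears a methyl group and a doubly bonded oxygen atom, and both of these stay on C8 through the step.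

Now follow the acetyl group. O6-C8 breaks, and N9-C8 forms, so the group passes from the oxygen to the nitrogen of the same molecule. C3-O6 rises to a double bond, and C3-N9 drops to a single bond. One molecule goes in and one comes out, with the same atoms in both.

The product `COc1cccc([C:3](=[O:6])[N:9](C)[C:8](C)=O)c1` has a new bond from N9 to C8, and N9 now bears three carbon substituents: C3, its methyl group and the acetyl group. O6 now bears C3 alone, through a double bond.

Electronic energies in the gas phase, barriers from the reactant at its lowest located minimum; both levels on geometries from B3LYP-D3(BJ)/def2-SVP. Between B3LYP-D3(BJ)/def2-SVP and B3LYP-D3(BJ)/def2-TZVP this step's barrier moves by +0.4 kcal/mol: from 16.8 kcal/mol to 17.2 kcal/mol. Of its class 39 steps are computed alike: for them that move has a median of 0.0 kcal/mol, and eight of ten lie between -0.5 kcal/mol and +0.5 kcal/mol: this step lies inside that span. A small median move, 0.0 kcal/mol: on a next step of this class computed alike allow for 0.5 kcal/mol around the barrier at B3LYP-D3(BJ)/def2-SVP with the median added: so near the sum came to the barrier at B3LYP-D3(BJ)/def2-TZVP in eight of ten or more of these steps. For this step the sum is 16.8 kcal/mol and the barrier at B3LYP-D3(BJ)/def2-TZVP 17.2 kcal/mol: 0.4 kcal/mol apart, within the allowance.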